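The reactant `[H]/N=N/[C:2](=[O:5])[CH2:1][OH:9]` carries a diazenyl group on the carbonyl carbon C2. C2 is double-bonded to O5 and joined to C1. C1 bears the hydrogen H1 and the hydroxyl oxygen O9, and O9 bears H9. In the product `[H]/N=N/[CH:2]([OH:5])[CH:1]=[O:9]` the diazenyl group still sits on C2, but C2 now holds the former H1 and a hydroxyl group made of O5 and the former H9, while C1 is an aldehyde carbon.

Which bonds must change? Two bonds form, C2-H1 and O5-H9. Two bonds break, C1-H1 and O9-H9. C1-O9 rises to a double bond. C2-O5 drops to a single bond. The reacting atoms form a ring of six atoms at the transition state.

What would one expect from the structures alone? The forecaster pictured the hydrogen moving between the two carbons as a hydride shift across the carbon-carbon bond, and it thought that this would be the costly event. The forecaster judged the proton passing from oxygen to oxygen to be the easier move. It reasoned that a proton arriving on O5 should make C2 a readier acceptor, while O9 should then push the hydride off C1. The forecaster therefore expected the proton transfer to run ahead of the hydride transfer, and it expected a path in two stages through one saddle point. The forecaster assumed roughly balanced thermochemistry, so the transition state should be central. The forecaster thought such shifts in a neutral molecule would be expensive.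

Two conventions come in before the path is followed. On the bonds, bond orders are Wiberg bond orders in the IAO basis. On the energies, the level is B3LYP-D3(BJ)/def2-SVP in the gas phase and the energies are given in electronic energy, unless something else is named; a barrier is counted from the minimum at the reactant end of the path.

Where do the two hydrogens stand at a point close to the reactant end? The thing to look at is H9 between its two oxygens, set beside H1 between its two carbons. In the calculation, 25% into the stretch of the path in which the bonds change, the electronic energy at B3LYP-D3(BJ)/def2-SVP in the gas phase stands at 34.2 kcal/mol above the minimum at the reactant end of the path; C2-H1 is 1.92 Å long (bond order 0.05), O5-H9 is 1.19 Å long (0.47), C1-H1 is 1.15 Å long (0.80), O9-H9 is 1.40 Å long (0.39).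

What is the sequence of the two new bonds? The blind forecast that O5-H9 would change before C2-H1 along the path holds: along the path C2-H1 lags behind O5-H9. For the two bonds to H9, along the path O9-H9 and O5-H9 change together.

How many stages does that make? On the shape of the path, the blind forecast that the path would run in two stages does not hold: along the path the bonds change in one stage.

Where does the top of the path lie? The computed profile shows that the transition state comes at 56% of the stretch of the path in which the bonds change. Regarding its position, the blind forecast that the transition state would be central does not hold: judged by how far the bond changes have come, the transition state is late.

How high is that top? The path has a barrier in electronic energy above the minimum at the reactant end of the path at B3LYP-D3(BJ)/def2-SVP in the gas phase that comes to 43.0 kcal/mol. On the same geometries the second method yields a barrier in electronic energy above the minimum at the reactant end of the path at ωB97M-V/def2-TZVP//B3LYP-D3(BJ)/def2-SVP in the gas phase that comes to 48.4 kcal/mol. For the height, the blind forecast of 52.0 kcal/mol for the barrier in electronic energy above the minimum at the reactant end of the path at B3LYP-D3(BJ)/def2-SVP in the gas phase was 9.0 kcal/mol too high.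

What remains beyond the saddle point? Now the place to look is H1 between C1 and C2. The optimised path shows that 72% into the stretch of the path in which the bonds change, the electronic energy at B3LYP-D3(BJ)/def2-SVP in the gas phase stands at 36.7 kcal/mol above the minimum at the reactant end of the path; C2-H1 is 1.35 Å long (bond order 0.52), O5-H9 is 1.00 Å long (0.75), C1-H1 is 1.49 Å long (0.26), O9-H9 is 1.82 Å long (0.10).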